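We begin with the ring of five atoms in which the bonds change at the saddle point, and we read it off the reaction as drawn: `C[C:6](C)=[S+:3][O-:9].C[C:8]#[C:5]c1ccc(Cl)cc1>>C[C:6]1(C)[S:3][O:9][C:5](c2ccc(Cl)cc2)=[C:8]1C`. As drawn, from left to right, this step is a 1,3-dipolar cycloaddition of a sulfine (a thiocarbonyl oxide) to an alkyne. The sulfine contributes C6, S3 and O9, and the alkyne contributes C8 and C5. C6 carries two methyl groups, C8 carries one methyl group, and C5 carries the chlorophenyl ring. Reading across the arrow, C6-C8 forms and O9-C5 forms, so two new bonds close a ring with sulfur and oxygen side by side. C6-S3 drops to a single bond, and the triple bond C8-C5 is drawn double in the product. The formal charges on S3 and O9 are gone on the right-hand side.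

The saddle point and the minima on both sides are optimised at B3LYP-D3(BJ)/def2-SVP, and every other level we discuss is a single point on those geometries. How high is the barrier at the geometry's own level? What does each of the other levels give, and how far does each stand from it?

Energies are given in electronic energy at B3LYP-D3(BJ)/def2-SVP in the gas phase, unless something else is named, and a barrier is counted from the separated molecules. For the saddle point the calculation gives a barrier of 15.7 kcal/mol in electronic energy above the separated molecules at B3LYP-D3(BJ)/def2-SVP in the gas phase. Across the arrow we have a -54.5 kcal/mol reaction energy in electronic energy between the separate, relaxed molecules of the two sides at B3LYP-D3(BJ)/def2-SVP in the gas phase.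

Our next line on the board carries a barrier of 25.8 kcal/mol in electronic energy above the separated molecules at B3LYP/6-31G(d)//B3LYP-D3(BJ)/def2-SVP in the gas phase. Beside it we write a -43.5 kcal/mol reaction energy in electronic energy between the separate, relaxed molecules of the two sides at B3LYP/6-31G(d)//B3LYP-D3(BJ)/def2-SVP in the gas phase. Going from B3LYP-D3(BJ)/def2-SVP to B3LYP/6-31G(d)//B3LYP-D3(BJ)/def2-SVP, in electronic energy in the gas phase, raises the barrier, counted from the separated molecules, by 10.1 kcal/mol.

Now we take two levels that share a functional and differ in basis set. The line for the pair opens with a barrier of 20.8 kcal/mol in electronic energy above the separated molecules at M06-2X/6-311+G(d,p)//B3LYP-D3(BJ)/def2-SVP in the gas phase. Next to it stands a -54.2 kcal/mol reaction energy in electronic energy between the separate, relaxed molecules of the two sides at M06-2X/6-311+G(d,p)//B3LYP-D3(BJ)/def2-SVP in the gas phase. Going from B3LYP-D3(BJ)/def2-SVP to M06-2X/6-311+G(d,p)//B3LYP-D3(BJ)/def2-SVP, in electronic energy in the gas phase, raises the barrier, counted from the separated molecules, by 5.1 kcal/mol. The other member of the pair brings a barrier of 27.1 kcal/mol in electronic energy above the separated molecules at M06-2X/def2-TZVP//B3LYP-D3(BJ)/def2-SVP in the gas phase. For the two ends of the step we note a -43.4 kcal/mol reaction energy in electronic energy between the separate, relaxed molecules of the two sides at M06-2X/def2-TZVP//B3LYP-D3(BJ)/def2-SVP in the gas phase. Going from B3LYP-D3(BJ)/def2-SVP to M06-2X/def2-TZVP//B3LYP-D3(BJ)/def2-SVP, in electronic energy in the gas phase, raises the barrier, counted from the separated molecules, by 11.4 kcal/mol.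

One level remains on our board. It brings a barrier of 21.3 kcal/mol in electronic energy above the separated molecules at ωB97X-D/def2-SVP//B3LYP-D3(BJ)/def2-SVP in the gas phase. Its entry for the whole step is a -59.4 kcal/mol reaction energy in electronic energy between the separate, relaxed molecules of the two sides at ωB97X-D/def2-SVP//B3LYP-D3(BJ)/def2-SVP in the gas phase. Going from B3LYP-D3(BJ)/def2-SVP to ωB97X-D/def2-SVP//B3LYP-D3(BJ)/def2-SVP, in electronic energy in the gas phase, raises the barrier, counted from the separated molecules, by 5.6 kcal/mol.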